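`C[n:2]1[n:6][n:7][c:5](-c2cccc(Cl)c2)[n:3]1`

Notes to self, starting from the drawing: a methyl group sits on N2, and a phenyl group with a chlorine meta to its ring link sits on C5, while N3, N6 and N7 carry no substituent. The reaction as drawn: `C[n:2]1[n:6][n:7][c:5](-c2cccc(Cl)c2)[n:3]1>>C[N-:2][N+:3]#[C:5]c1cccc(Cl)c1.[N:6]#[N:7]`. The step drawn here, read from left to right, is a loss of dinitrogen from a 2-substituted tetrazole to a nitrile imine.

The left side is one molecule, the tetrazole `C[n:2]1[n:6][n:7][c:5](-c2cccc(Cl)c2)[n:3]1`. Its ring has five atoms, four of them nitrogen and one carbon. Going round from the methylated nitrogen, the order is N2, N6, N7, C5, N3, and back to N2. No atom of this molecule carries a formal charge as drawn.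

The right side is two molecules. One is dinitrogen, `[N:6]#[N:7]`, made of N6 and N7, and N6-N7 is drawn there as a triple bond. The other is the open-chain nitrile imine `C[N-:2][N+:3]#[C:5]c1cccc(Cl)c1`. In it N2 has a formal negative charge, N3 has a formal positive charge, and C5-N3 is drawn as a triple bond.

Two bonds break: C5-N7 and N2-N6. These two cuts lie on either side of the N6-N7 pair, so that pair leaves the ring as a unit and the ring opens. On the product side, no bond joins two atoms that were unbonded in the tetrazole.

Throughout this class one molecule becomes two; the level is B3LYP-D3(BJ)/def2-SVP in the gas phase, for geometries and harmonic frequencies too; both reaction energies are taken between the separate, relaxed molecules of the two sides, the reactant side's energy being taken off the product side's; free energies are for ideal gases at 298.15 K, each species at 1 atm. This step's reaction energy is 28.5 kcal/mol in electronic energy and 11.2 kcal/mol in free energy: a correction of -17.3 kcal/mol. By itself the entropy term is -13.8 kcal/mol: each of the two products has translation and rotation of its own, where the one reactant had a single share; the rest of the correction, -3.5 kcal/mol, is zero-point energy and thermal enthalpy. Over all 8,144 computed steps in which one molecule becomes two, whatever their class, none larger than 24 non-hydrogen atoms, the median of the corrections is -15.1 kcal/mol and four in five fall between -17.1 kcal/mol and -13.3 kcal/mol; without a class to go by, the estimate is the electronic reaction energy less 15.1 kcal/mol, give or take 2.0 kcal/mol. The margin is too narrow for some kinds of splitting, though, which take off about 18 kcal/mol. Within the class, over 274 counted steps, the correction has its median at -16.5 kcal/mol; -17.2 kcal/mol to -15.7 kcal/mol holds four of five; this step lies under that range. The finer rule puts the reaction energy in free energy of a further step of the class at its electronic reaction energy less 16.5 kcal/mol, margin 0.8 kcal/mol, as far as that range reaches from the median; what the margin covers is the correction's spread, not the error of a reaction energy. On this step the coarser rule gives 13.4 kcal/mol against 11.2 kcal/mol computed: 2.2 kcal/mol apart, outside the coarser rule's margin of 2.0 kcal/mol. The class's rule, worked likewise: 28.5 kcal/mol less 16.5 kcal/mol gives 12.0 kcal/mol, 0.8 kcal/mol from the computed 11.2 kcal/mol, inside the class's margin of 0.8 kcal/mol; of the two the class's rule lands nearer; a step beyond the end of the class's range that lies nearer the median can still lie inside the class's margin, which is that range's longer side.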